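Bonds to make, read off `[N-:2]=[N+:5]=[O:3].CC[C:7]#[C:6]C(C)=O>>CC[c:7]1[n:2][n:5][o:3][c:6]1C(C)=O`: O3-C6 and N2-C7, both new on the product side. As drawn, from left to right, this step is a 1,3-dipolar cycloaddition of nitrous oxide to an alkyne.

Left side, two molecules. Nitrous oxide is a chain of three atoms, N2, N5 and O3, with N5 in the middle, a formal minus on N2 and a formal plus on N5. The other molecule is an open-chain alkyne whose triple-bonded carbons are C6 and C7. C7 carries an ethyl group. C6 carries an acetyl group, attached through its carbonyl carbon. Neither C6 nor C7 has a hydrogen on it.

Right side, one molecule: a five-membered ring running C6, C7, N2, N5, O3 and back to C6, made of two carbons, two nitrogens and one oxygen. O3 is bonded to the acetyl-bearing carbon, and N2 to the ethyl-bearing carbon. As for what is gone, no atom leaves its partner anywhere in the drawing. O3-N5, double in nitrous oxide, drops to a single bond in the ring. C6-C7 is drawn triple in the alkyne and is a ring bond on the right. The formal charges on N2 and N5 are gone as well: the ring is drawn uncharged.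

All energies are electronic energies in the gas phase; the geometries come from B3LYP-D3(BJ)/def2-SVP and stay the same at both levels; reaction energies are differences between the separate, relaxed molecules of the two sides. This step's reaction energy reads -40.7 kcal/mol at B3LYP/def2-SVP and -46.1 kcal/mol at B3LYP-D3(BJ)/def2-SVP, a shift of -5.4 kcal/mol. For this class (56 counted steps), the shift has a median of -5.3 kcal/mol, eight of ten from -6.6 kcal/mol to -4.1 kcal/mol; among those counted, this step lies inside that span. On a further step of the class, the reaction energy at B3LYP-D3(BJ)/def2-SVP is estimated as the one at B3LYP/def2-SVP less 5.3 kcal/mol, give or take 1.3 kcal/mol (how far the span above reaches from its median); what the margin covers is the shift's spread among the counted steps, not the error of either level. For this step the rule yields -40.7 kcal/mol less 5.3 kcal/mol, that is -46.0 kcal/mol, where B3LYP-D3(BJ)/def2-SVP gives -46.1 kcal/mol, a gap of 0.1 kcal/mol, inside the margin.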